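`CCO[C:4](=[CH2:9])[N-:7][N+:1]#[C:5]c1ccccc1`

You have four bonds to settle in this case, C5-C9, N7-C4, C5-N1 and C4-C9, and they belong to this reaction: `CCO[C:4](=[CH2:9])[N-:7][N+:1]#[C:5]c1ccccc1>>CCO[C:4]1=[N:7][N:1]=[C:5](c2ccccc2)[CH2:9]1`. As drawn, from left to right, this step is a 1,5-electrocyclisation of an N-vinyl nitrile imine.

What is the starting molecule? Read it along its chain. C9 is a methylene end, with two hydrogens, joined by a double bond to C4. C4 carries the ethoxy group through its oxygen and is joined on its other side to N7. N7 bears a formal negative charge and is bonded to N1. N1 bears a formal positive charge and is joined by a triple bond to C5, and C5 carries the phenyl ring. The chain therefore runs C9, C4, N7, N1, C5: five heavy atoms in a row, open at both ends.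

Does anything else sit on these atoms? The ethoxy group and the phenyl ring stand on the chain as drawn, and no bond inside them changes, nor do the bonds that tie them to C4 and C5.

Which bond is new? C5-C9 forms, and it is the one bond that does. Nothing breaks outright. Where does the remaining change lie? N7-C4 rises to a double bond. C4-C9 drops to a single bond. C5-N1, a triple bond in the reactant, is a double bond in the product. And N7-N1? It is drawn as a single bond on both sides of the arrow.

What do you hold at the end? A neutral molecule with a new five-membered ring: C4 now bears the ethoxy group and a double bond to N7, C5 bears the phenyl ring and a double bond to N1, and the methylene group C9 links C4 and C5.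

In this class one molecule passes through the saddle point; level, geometries and harmonic frequencies: B3LYP-D3(BJ)/def2-SVP; an ideal gas, 298.15 K, 1 atm; barriers count from the reactant at its lowest located minimum. A Gibbs free energy of activation adds to the electronic barrier the changes in zero-point energy, thermal enthalpy and, times minus the temperature, entropy. In electronic energy 13.5 kcal/mol, in free energy 15.4 kcal/mol: this reaction's correction comes to +1.9 kcal/mol. One molecule keeps its translation and nearly all its rotation: the entropy term alone comes to +3.0 kcal/mol. 99 reactions of the class are counted: their median correction is +0.7 kcal/mol, and four of five run from -0.1 kcal/mol to +1.2 kcal/mol; here it lies over that range. A margin of 0.8 kcal/mol around the electronic barrier plus 0.7 kcal/mol took in at least four in five of these reactions: keep it for a further reaction. For this reaction the sum is 14.2 kcal/mol, the computed barrier 15.4 kcal/mol: a gap of 1.2 kcal/mol, outside the margin.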